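`FC(F)(F)[C:5]#[N+:3][O-:8].C[C:4]1=[CH:2]C1`

The ring of atoms where the bonds change has five members: C5, N3 and O8 from one molecule, C2 and C4 from the other. Start with the molecule that brings three of them, trifluoroacetonitrile oxide, `FC(F)(F)[C:5]#[N+:3][O-:8]`. Its chain runs from the trifluoromethyl group to C5, on by a triple bond to N3, then by a single bond to O8. As drawn, N3 carries the formal positive charge and O8 the formal negative one. The trifluoromethyl group is the one substituent here, and it sits on C5.

The other molecule is methylcyclopropene, `C[C:4]1=[CH:2]C1`, a ring of three carbons with one double bond. That double bond is C2-C4. C4 carries the methyl group, C2 carries one hydrogen, and the third ring carbon is a methylene joined to both.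

Now the changes. C5-C2 forms at one end and O8-C4 at the other, while C2-C4 drops to a single bond and C5-N3 goes from triple to double as drawn. O8-N3 is drawn single on both sides. The formal charges on N3 and O8 are gone in the product, and every atom of both molecules ends up in it.

The product, `C[C@:4]12C[C@H:2]1[C:5](C(F)(F)F)=[N:3][O:8]2`, has two rings, one of five atoms and one of three, sharing one bond. One ring runs C4, O8, N3, C5, C2 and back to C4; the other is the old carbon ring, C2, C4 and the methylene. The shared bond is C2-C4. The methyl group stays on C4, which now also holds O8. The hydrogen stays on C2, which now also holds C5. The trifluoromethyl group stays on C5, right next to C2 and double-bonded to N3 inside the ring. The methylene still bridges C2 and C4.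

For this reaction's class there is a card, counted over 54 reactions that we computed ourselves; as drawn, each is a 1,3-dipolar cycloaddition of a nitrile oxide to an alkene, and each has a path that joins its two ends; all of them pair a nitrile oxide with a cyclopropene. The level is ωB97M-V/def2-TZVP//B3LYP-D3(BJ)/def2-SVP in the gas phase, the energies are electronic, and a barrier counts from the separated molecules. Eight of ten barriers of the card lie between 8.6 kcal/mol and 12.7 kcal/mol; the median is 9.7 kcal/mol. Tried on its own members, each left out in turn, the median of the others misses the calculated barrier by 1.4 kcal/mol on the mean; 70% of these estimates lie within two kcal/mol. This reaction's own estimate, made without it, is 9.7 kcal/mol. Computed for this reaction itself, the barrier is 8.3 kcal/mol. Against the card's middle eight tenths this barrier lies under the span's lower end. The estimate is 1.4 kcal/mol too high; this miss is about as large as the card's mean error, 1.4 kcal/mol. At the saddle point, for C5-C2 eight of ten of the card's reactions have 2.26 Å to 2.31 Å, the card estimates 2.28 Å, and the calculation gives 2.27 Å; for O8-C4 eight of ten of the card's reactions have 2.35 Å to 2.52 Å, the card estimates 2.43 Å, and the calculation gives 2.61 Å. By how far its bonds have changed, this is an early transition state.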